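What the forecaster could see here were the drawn structures, the two bonds that change and the kind of calculation asked for; what it could not see was any number from that calculation. The reaction in front of it was `c12ccccc1c(C[N:1](CCCC#CC(C)(C)C)C)ccc2.[Br:4][CH2:8]c1ccc(cc1)F>>CC(C)(C)C#CCCC[N@@+:1](C)(Cc1cccc2ccccc12)[CH2:8]c1ccc(F)cc1.[Br-:4]`. The step is a displacement of halide from an alkyl halide by a tertiary amine. The nitrogen N1 carries a methyl group, a naphthylmethyl group and a carbon chain bearing a tert-butyl alkyne, and C8 is the methylene carbon bonded to the fluorinated ring and to bromine. N1-C8 forms and C8-Br4 breaks, and two neutral reactants give an ammonium cation and a bromide anion.

The forecaster reasoned that N1 would attack C8 from the back and expel bromide in a single act. It expected the step to pay for separating charge, with only the attraction inside the ion pair to offset that cost. The forecaster argued that the ring at C8 would conjugate with the orbital developing there and lower the barrier. It expected alkyl donation to make the amine a moderately good nucleophile. The forecaster thought that the three groups on N1 would make the approach to C8 costly and keep N1-C8 somewhat long. The forecaster pictured a transition state with C8-Br4 clearly stretched and N1-C8 clearly longer than in the product. The forecaster concluded that these factors would fix one value for the barrier and one length for each of the two bonds.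

Behind both energies and geometries stands OrbMol v2 (a neural network potential). In what follows, the zero is the two partners' complex, with gas-phase electronic energy, if nothing else is said. How high is this step? The calculation gives a barrier that comes to 27.7 kcal/mol. The blind forecast of 17.0 kcal/mol for the barrier was 10.7 kcal/mol too low. The path was followed from a single initial conformer.

Now the two bonds. GFN2-xTB gave charges and Wiberg bond orders. The two changing bonds appear as N1-C8 with a bond order of 0.34 in the transition structure and C8-Br4 with a bond order of 0.44.

The distances begin with the bond that breaks. In the reactant the computation finds a C8-Br4 length of 1.96 Å at the reactant end of the path. Its counterpart in the optimised saddle point is C8-Br4 measuring 2.62 Å at the saddle. The guess of 2.55 Å for C8-Br4 proved 0.07 Å too short. For the bond that forms, the computed structures give N1-C8 measuring 1.53 Å at the product end and N1-C8 measuring 2.03 Å in the transition structure. The guess of 2.10 Å for N1-C8 turned out 0.07 Å too long. The potential was built to copy ωB97M-V/def2-TZVPD.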